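Here is our step: `[Pd+:5]<-1(<-[P:6](C)(C)CCC[P:2]1(C)C)[CH2:4][CH2:3]c1c(cc(O)c(c1C)C1C[C@@H](c2ccc(cc2)OC)NN=1)C>>[PdH+:5]<-1<-2(<-[CH2:4]=[CH:3]1c1c(C)cc(c(c1C)C1C[C@@H](c3ccc(cc3)OC)NN=1)O)<-[P:2](C)(CCC[P:6]2(C)C)C` We begin at the far end of the drawing, at the methoxy group on a benzene ring, and walk inward. Opposite the methoxy group, that ring hangs on a stereocentre of a five-membered ring. This ring holds two adjacent nitrogens, one carrying a hydrogen and the other doubly bonded to a ring carbon. A methylene links that carbon to the stereocentre. The same carbon joins a second benzene ring, and a hydroxyl group sits on the neighbouring ring position. Further round, two methyl groups flank the ring carbon that carries C3. From C3 we step to C4, and C4 brings us to the metal, Pd5.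

The drawing shows a beta-hydride elimination at cationic palladium. Which atoms move? In the drawing Pd5-H3 forms while C3-H3 breaks; C3 joins Pd5 as part of the bound alkene. OrbMol v2 (a neural network potential) gave structures and energies. What else sits on the metal? In the starting complex Pd5 holds bis(dimethylphosphino)propane. The system is a cation with one charge, treated without a counterion.

Now we ask what the drawing leaves open. Does H3 already feel the metal before the step begins? Though it is not drawn, at the start H3 and C3 are already held by Pd5, an agostic contact. What stands opposite what around Pd5? At the start C4 stands across Pd5 from P6, at the end the former H3 from P2, and no rearranged form was calculated.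

We follow the shape along the path. How far has H3 travelled at the top? At the outset C3-H3 is 1.18 Å, at the top 1.71 Å, and Pd5-H3 is 1.59 Å at the top and 1.57 Å at the finish. Does C3 stay on the metal as H3 crosses? Pd5-C3 moves from 2.37 Å at the outset to 2.31 Å at the top. What happens to C4 and its bond to C3? Pd5-C4 comes to 2.17 Å at the top, against 2.04 Å at the outset and 2.34 Å at the finish, and C4-C3 is 1.50 Å at the outset, 1.41 Å at the top and 1.37 Å at the finish. Do the two phosphorus atoms feel the change? Pd5-P2 moves from 2.24 Å at the outset to 2.32 Å at the top and to 2.37 Å at the finish, and at the outset Pd5-P6 is 2.35 Å, at the top 2.28 Å, at the finish 2.24 Å. Does the angle at the metal move? At the top the angle C4-Pd5-P2 comes to 94°; it is 93° at the outset and 91° at the finish.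

What does all this cost? OrbMol v2 aims to copy ωB97M-V/def2-TZVPD; a small network trained at this level on similar steps corrected the electronic energies. The electronic energies contain no zero-point energy, while a hydrogen moves in this step. The scale is gas-phase electronic energy, from the first minimum, except where stated. Along the path we reach a saddle point 5.2 kcal/mol above the start in electronic energy, and we read a free energy barrier of 4.9 kcal/mol at 298 K and one atmosphere (low modes after Grimme). The path was traced from one initial conformer. Where does the path end? The end minus the start comes to 0.4 kcal/mol in electronic energy, and the two count as level. Thermal terms come from the uncorrected potential. In free energy at 298 K, the end minus the start is 1.8 kcal/mol. Only this step of the cycle was calculated.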